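`COC(=O)[C:3]([C:7](C(C)(C)C)=[CH2:5])=[N+:9]=[N-:4]`

The substituents of this open chain stand close to the reacting atoms. C3 bears the methyl ester group and the diazo unit, whose nitrogens are N9, bonded to C3, and N4 at the terminus. Beside it stands C7, which bears the tert-butyl group and is doubly bonded to the methylene end C5. The chain N4, N9, C3, C7, C5 thus has five atoms, and both substituents sit on its inner carbons. At the two ends, C5 carries two hydrogens and N4 carries none.

The step as drawn is `COC(=O)[C:3]([C:7](C(C)(C)C)=[CH2:5])=[N+:9]=[N-:4]>>COC(=O)[C:3]1=[C:7](C(C)(C)C)[CH2:5][N:4]=[N:9]1`.

As drawn, from left to right, this step is a 1,5-electrocyclisation of a vinyldiazo compound to a 3H-pyrazole.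

Which bonds change? C5-N4 forms. C7-C3 rises to a double bond, and C5-C7 and C3-N9 each drop to a single bond. The product ring holds five atoms: C3, C7, C5, N4 and N9. The ester group stays on C3 and the tert-butyl group stays on C7.

Three questions are now open. How high is the saddle point on the way to the ring? What energy separates the open chain from the ring? And what do other levels give for each of these?

The saddle point and the minima on both sides were optimised at B3LYP-D3(BJ)/def2-SVP. What follows is electronic energy at B3LYP-D3(BJ)/def2-SVP in the gas phase wherever nothing else is named, with each barrier counted from the reactant at its lowest located minimum. For the ring closure, the calculation finds a barrier in electronic energy above the reactant at its lowest located minimum at B3LYP-D3(BJ)/def2-SVP in the gas phase that comes to 25.8 kcal/mol.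

The second question concerns the two ends of the step. The closure of the ring comes with a reaction energy of -7.2 kcal/mol in electronic energy between the separate, relaxed molecules of the two sides at B3LYP-D3(BJ)/def2-SVP in the gas phase.

Each further level is a single point on these same optimised structures. The first single point differs from the optimisation in its basis set alone. It yields a barrier in electronic energy above the reactant at its lowest located minimum at B3LYP-D3(BJ)/def2-TZVP//B3LYP-D3(BJ)/def2-SVP in the gas phase that comes to 26.2 kcal/mol. For the two sides it gives a reaction energy of -6.6 kcal/mol in electronic energy between the separate, relaxed molecules of the two sides at B3LYP-D3(BJ)/def2-TZVP//B3LYP-D3(BJ)/def2-SVP in the gas phase. In electronic energy in the gas phase, the change from B3LYP-D3(BJ)/def2-SVP to B3LYP-D3(BJ)/def2-TZVP//B3LYP-D3(BJ)/def2-SVP moves the barrier, counted from the reactant at its lowest located minimum, by 0.5 kcal/mol, which counts as about the same.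

What does another functional give on the basis set just used? This single point returns a barrier in electronic energy above the reactant at its lowest located minimum at PBE0-D3(BJ)/def2-TZVP//B3LYP-D3(BJ)/def2-SVP in the gas phase that comes to 25.2 kcal/mol. The ring closure now comes with a reaction energy of -12.3 kcal/mol in electronic energy between the separate, relaxed molecules of the two sides at PBE0-D3(BJ)/def2-TZVP//B3LYP-D3(BJ)/def2-SVP in the gas phase. In electronic energy in the gas phase, the change from B3LYP-D3(BJ)/def2-SVP to PBE0-D3(BJ)/def2-TZVP//B3LYP-D3(BJ)/def2-SVP moves the barrier, counted from the reactant at its lowest located minimum, by 0.5 kcal/mol, which counts as about the same.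

There remains a last single point, with a functional and a basis set of its own. It puts the step at a barrier in electronic energy above the reactant at its lowest located minimum at M06-2X/6-31G(d)//B3LYP-D3(BJ)/def2-SVP in the gas phase that comes to 28.3 kcal/mol. The two sides are separated by a reaction energy of -12.8 kcal/mol in electronic energy between the separate, relaxed molecules of the two sides at M06-2X/6-31G(d)//B3LYP-D3(BJ)/def2-SVP in the gas phase. In electronic energy in the gas phase, the change from B3LYP-D3(BJ)/def2-SVP to M06-2X/6-31G(d)//B3LYP-D3(BJ)/def2-SVP raises the barrier, counted from the reactant at its lowest located minimum, by 2.6 kcal/mol.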